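`C[C@@H:7]1[C:2](=O)[CH:1]=[C:8]1c1c(F)c(F)c(F)c(F)c1F>>C/[CH:7]=[C:8](/c1c(F)c(F)c(F)c(F)c1F)[CH:1]=[C:2]=O`

`COc1cccc([C:8]2=[CH:1][C:2](=O)[C@@H:7]2C)c1>>COc1cccc(/[C:8]([CH:1]=[C:2]=O)=[CH:7]/C)c1`

Each of the two reactions drawn here, read from left to right, is an electrocyclic ring opening of a cyclobutenone to a vinylketene.

Common to the pentafluorophenyl member and the 3-methoxyphenyl member is a four-membered carbon ring made up of C1, C2, C7 and C8. C2 carries the ketone oxygen and is joined to C1 and C7. C1 carries a hydrogen and is joined to C8 by the ring double bond. C7 is a stereocentre that bears a hydrogen and a methyl group, and it closes the ring through its bonds to C2 and C8. The bond changes are the same in both reactions. C2-C7 breaks, which opens the ring; it is the one bond that is lost, and no bond forms between atoms that were apart. In the same step, C2-C1 rises to a double bond, C8-C7 rises to a double bond, and C1-C8 drops to a single bond. The one group that is changed is the aryl ring on C8. In the pentafluorophenyl member, fluorine occupies all five open positions of that ring; in the 3-methoxyphenyl member, a methoxy group stands meta to the bond to C8, and the other four positions carry hydrogen. This group is bonded directly to C8, the atom shared by C1-C8 and C8-C7, and C8 is next to C7, one end of the breaking bond. Each product is an open-chain vinylketene: C2 is double-bonded to oxygen and to C1, C1 is joined to C8, and C8 carries the aryl group and is double-bonded to C7, which keeps its hydrogen and methyl group.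

All barriers here are electronic energies in the gas phase; no lower barrier is named where the two lie within 1.0 kcal/mol; both levels are asked on one set of geometries, optimised at B3LYP-D3(BJ)/def2-SVP; a barrier means, for both members, the height above the reactant at its lowest located minimum. At M06-2X/def2-TZVP one finds a barrier of 32.8 kcal/mol for the pentafluorophenyl member and of 31.0 kcal/mol for the 3-methoxyphenyl member; between the two lies a gap of 1.8 kcal/mol, the 3-methoxyphenyl member being the lower. The pentafluorophenyl member's barrier stands at 33.7 kcal/mol and the 3-methoxyphenyl member's at 31.8 kcal/mol at ωB97M-V/def2-TZVP; the 3-methoxyphenyl member's is the lower by 1.9 kcal/mol. The pentafluorophenyl member's barrier moves by +0.9 kcal/mol from M06-2X/def2-TZVP to ωB97M-V/def2-TZVP, the 3-methoxyphenyl member's by +0.8 kcal/mol; the gap, the 3-methoxyphenyl member's barrier less the pentafluorophenyl member's, goes from -1.8 kcal/mol to -1.9 kcal/mol: a move of 0.1 kcal/mol. Across 350 counted pairs of 307 reactions in this class, the median size of a barrier's move is 0.8 kcal/mol, that of a gap's move 0.2 kcal/mol; 0.4 kcal/mol or less holds for eight of ten gaps; among the 223 pairs with a called gap at M06-2X/def2-TZVP the order is the same at ωB97M-V/def2-TZVP for 205, the other way round for none and too close to call for 18; this pair is among those counted. When a further pair of the class is taken up, what the gap is at M06-2X/def2-TZVP serves as the estimate at ωB97M-V/def2-TZVP, and 0.4 kcal/mol is what eight of ten keep within; a barrier by itself moves by 0.8 kcal/mol in the median, at least twice as far as a gap (0.2 kcal/mol); none of these numbers says how accurate either level is. Here the gap moves by 0.1 kcal/mol and so lies within the 0.4 kcal/mol that eight of ten keep; the order of the two holds, with the 3-methoxyphenyl member the lower at M06-2X/def2-TZVP as at ωB97M-V/def2-TZVP.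

How often such an estimate holds was counted on some computed cases of the class; for further cases it may hold less often.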